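`C[C:3](C)=[C:1](O)/[N:6]=[CH:4]\C`

Reading the groups off the drawing: a hydroxyl group on C1, two methyl groups on C3, and a methyl group plus a hydrogen on C4, with N6 bearing neither, in `C[C:3](C)=[C:1](O)/[N:6]=[CH:4]\C>>C[C:3]1(C)[C:1](O)=[N:6][CH:4]1C`. Sorted by what happens to the bonds, this step stands with steps that start from one molecule, from a public data set, recomputed alike, in which likewise a carbon-carbon bond forms, a carbon-nitrogen single bond becomes a double bond, a carbon-carbon double bond becomes a single bond and a carbon-nitrogen double bond becomes a single bond. In the steps of one class the same bonds change and the same ones share an atom; the members have at most 10 non-hydrogen atoms. Now the step itself, for my own later use. The reactant is an open chain, and its four reacting atoms run C3, C1, N6, C4 in a row. C3 and C1 share a carbon-carbon double bond, N6 and C4 share a carbon-nitrogen double bond, and a single bond links C1 to N6. The two double bonds are conjugated through that link, and both ends of the row are carbon. As drawn, C1 and the methyl group on C4 stand cis across the N6-C4 double bond. The new bond joins the two ends: C3-C4 forms. C1-C3 drops to a single bond, C1-N6 rises to a double bond, and C4-N6 drops to a single bond. At the saddle point the reacting atoms form a ring of four atoms. The product has a new four-membered ring with one nitrogen in it: C3 is a ring carbon bearing its two methyl groups, C4 a ring carbon bearing its methyl group and hydrogen, and C1 bears the hydroxyl group and a double bond to N6. Barriers from the minimum at the reactant end of the path, in electronic energy, in the gas phase, on geometries optimised at B3LYP-D3(BJ)/def2-SVP. From B3LYP-D3(BJ)/def2-SVP to ωB97M-V/def2-TZVP this step's barrier goes from 39.2 kcal/mol to 39.6 kcal/mol: by +0.4 kcal/mol. Of its class 289 steps are computed alike: for them that move has a median of -0.8 kcal/mol, and eight of ten lie between -3.4 kcal/mol and +0.7 kcal/mol: this step lies inside that span. Here the allowance outweighs the class's median move, -0.8 kcal/mol; for a next step of this class computed alike, add the class's median to its barrier at B3LYP-D3(BJ)/def2-SVP and allow 2.6 kcal/mol either way for the barrier at ωB97M-V/def2-TZVP: eight of ten or more of the counted steps lay inside. Left as it stands, this step's 39.2 kcal/mol at B3LYP-D3(BJ)/def2-SVP lies 0.4 kcal/mol from its barrier at ωB97M-V/def2-TZVP; the class's median added gives a sum of 38.4 kcal/mol, 1.2 kcal/mol away: within the allowance; here the barrier at B3LYP-D3(BJ)/def2-SVP taken as it is lies nearer than the sum. The 289 steps counted include this step.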